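`O=[C:5]1[CH2:1][C:6](c2ncco2)=[C:8](C(F)(F)F)[CH2:9][O:4]1`

Two ring bonds have to go in this step: C1-C5 breaks, and C9-O4 breaks. Three bonds have to be made up to double bonds: C1-C6 rises to a double bond, C8-C9 rises to a double bond, and O4-C5 rises to a double bond, while C6-C8 drops to a single bond. The whole change is written `O=[C:5]1[CH2:1][C:6](c2ncco2)=[C:8](C(F)(F)F)[CH2:9][O:4]1>>O=[C:5]=[O:4].FC(F)(F)[C:8]([C:6](c1ncco1)=[CH2:1])=[CH2:9]`. The reactant, `O=[C:5]1[CH2:1][C:6](c2ncco2)=[C:8](C(F)(F)F)[CH2:9][O:4]1`, is a six-membered ring of five carbons and one oxygen. Going round the ring, the oxygen O4 is joined to the carbonyl carbon C5, C5 to the methylene carbon C1, and C1 to the alkene carbon C6. The double bond of the ring joins C6 to the second alkene carbon C8, C8 is joined to the methylene carbon C9, and C9 closes the ring at O4. The carbonyl oxygen on C5 stands outside the ring. C6 carries an oxazole ring, a five-membered aromatic ring attached through its carbon between the ring oxygen and the ring nitrogen. C8 carries a trifluoromethyl group. C1 and C9 each carry two hydrogens and no other group. The ring atoms divide between two product molecules. C5, O4 and the carbonyl oxygen leave as carbon dioxide, `O=C=O`. C1, C6, C8 and C9 remain as a chain of four carbons, the diene `[CH2:1]=[C:6]([C:8](=[CH2:9])C(F)(F)F)c1ncco1`, in which C1 and C9 are the two methylene ends. The oxazole ring stays on C6 and the trifluoromethyl group stays on C8, so both groups stand on the two inner carbons of the diene, on neighbouring atoms. Within the oxazole ring and the trifluoromethyl group, every bond is drawn the same on both sides of the reaction.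

38 reactions that we have computed ourselves make up a card of this reaction's class: each, as drawn, a retro-hetero-Diels-Alder loss of carbon dioxide from a 3,6-dihydro-2-pyranone to a diene, each with a path that joins its two ends; all of them start from a 3,6-dihydro-2-pyranone with groups at positions 4 and 5, and have an aryl or hetaryl group as their varied group. The level is ωB97M-V/def2-TZVP//B3LYP-D3(BJ)/def2-SVP in the gas phase, the energies are electronic, and a barrier counts from the minimum at the reactant end of the path. The card's median barrier is 44.5 kcal/mol, and eight of ten of its barriers lie between 43.0 kcal/mol and 48.5 kcal/mol. Tried on its own members, each left out in turn, the median of the others misses the calculated barrier by 1.7 kcal/mol on the mean; 71% of these estimates lie within two kcal/mol. This reaction's own estimate, made without it, is 44.5 kcal/mol. The barrier from the calculation itself is 47.0 kcal/mol. That lies inside the span of the card's middle eight tenths. The estimate came out 2.5 kcal/mol too low, a miss larger than the card's mean error of 1.7 kcal/mol. At the saddle point, C1-C5 measures 1.70 Å to 1.78 Å in eight of ten of the card's reactions, 1.75 Å by the card's estimate and 1.78 Å in the calculation; C9-O4 measures 2.17 Å to 2.25 Å in eight of ten of the card's reactions, 2.22 Å by the card's estimate and 2.19 Å in the calculation. The saddle point is central, judged by how far the bond changes have come.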